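Start with what sits at the reacting atoms, in the step as drawn: `CS[C:1](=[S:5])[O:8][CH2:9][CH2:3]c1ccc(C)cc1>>CS[C:1]([SH:5])=[O:8].Cc1ccc([CH:3]=[CH2:9])cc1`. As drawn, from left to right, this step is a Chugaev elimination.

What do you see on the left, in `CS[C:1](=[S:5])[O:8][CH2:9][CH2:3]c1ccc(C)cc1`? C1 is a thiocarbonyl carbon: it carries a methylthio group, a double bond to S5 and a single bond to O8. O8 is joined to the methylene carbon C9, and C9 to the methylene carbon C3. C3 bears a benzene ring with a methyl group para to the chain, and H3 is one of the two hydrogens on C3. And on the right? There are two molecules. In `CS[C:1](=[O:8])[SH:5]`, C1 carries the methylthio group, a double bond to O8 and a single bond to S5, and S5 bears the former H3. The other product, `[CH2:9]=[CH:3]c1ccc(C)cc1`, is para-methylstyrene, with C3 as the ring-bound carbon of its vinyl group and C9 as the methylene end. Which bonds are new, and which are gone? H3 passes from C3 to S5: H3-S5 forms and H3-C3 breaks. C9-O8 breaks as well. C3-C9 rises to a double bond, O8-C1 rises to a double bond, and C1-S5 drops to a single bond. At the transition state, S5, H3, C3, C9, O8 and C1 form a ring of six atoms.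

The geometries come from B3LYP-D3(BJ)/def2-SVP and stay the same at both levels; all energies are electronic energies in the gas phase; reaction energies are differences between the separate, relaxed molecules of the two sides. This step's reaction energy is 12.3 kcal/mol at M06-2X/def2-TZVP and 11.6 kcal/mol at ωB97M-V/def2-TZVP: the reaction energy shifts by -0.7 kcal/mol. Within the class, over 148 counted steps, shifts run from -1.5 kcal/mol to -0.3 kcal/mol in eight cases of ten, with a median of -0.8 kcal/mol; among those counted, this step lies inside that span. Given a further step of the class, the estimate of the reaction energy at ωB97M-V/def2-TZVP is the value at M06-2X/def2-TZVP less 0.8 kcal/mol, allowing 0.7 kcal/mol, as far as that span reaches from the median; the margin tells how well the one level can stand in for the other in this class, not how accurate either is. On this step: 12.3 kcal/mol less 0.8 kcal/mol gives 11.5 kcal/mol; the value computed at ωB97M-V/def2-TZVP is 11.6 kcal/mol, a gap of 0.1 kcal/mol, inside the margin.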